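`O=C[C:9]1=[CH:6][C@@H:7](c2ccccc2)[S:8](=O)(=O)[CH2:3]1>>O=C[C:9](/[CH:6]=[CH:7]/c1ccccc1)=[CH2:3].O=[S:8]=O`

`N#CC[C:9]1=[CH:6][C@H:7](c2ccccc2)[S:8](=O)(=O)[CH2:3]1>>N#CC[C:9](/[CH:6]=[CH:7]/c1ccccc1)=[CH2:3].O=[S:8]=O`

The pair shown is made of two reactions of a single class: from left to right as drawn, a cheletropic loss of sulfur dioxide from a 3-sulfolene to a diene each time.

In both the formyl member and the cyanomethyl member, the left-hand side is a single molecule with a five-membered ring of C3, S8, C7, C6 and C9. S8 carries two oxygen atoms and is bonded to C3 and C7 in the ring; C7 carries a phenyl group; C3 is a methylene carbon; C9 and C6 are joined by the ring's double bond. The right-hand side of each member is two separate molecules, sulfur dioxide and an open-chain diene. The sulfur dioxide contains S8 and its two oxygen atoms. The diene has the carbon chain C3, C9, C6, C7, with a methylene end at C3 and the phenyl group at the C7 end. Two bonds break: C7-S8 and C3-S8. No pair of atoms unbonded on the left-hand side is bonded on the right-hand side. C7-C6 rises to a double bond, C9-C3 rises to a double bond, and C6-C9 drops to a single bond. The one group that changes stands on C9: the formyl group in the formyl member, and in the cyanomethyl member the cyanomethyl group, whose methylene carbon links C9 to the cyano group. C9 is itself an atom whose bonds change. On the left-hand side it is the ring atom between C3 and C6, and on the right-hand side it is an inner carbon of the diene.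

Right-hand side less left-hand side, taken between the separate, relaxed molecules of the two sides: that is either member's reaction energy; the level B3LYP-D3(BJ)/def2-SVP and electronic energy are common to the four reaction energies; two reaction energies within 1.0 kcal/mol of each other are too close to call; otherwise the more negative one is named as the lower; the same structures, those optimised in the gas phase, are used in both media.

In the gas phase the formyl member shows a reaction energy of 5.5 kcal/mol, the cyanomethyl member one of 3.8 kcal/mol; the cyanomethyl member's reaction energy is the lower of the two, by 1.7 kcal/mol.

In a conductor-like polarizable continuum model of acetonitrile the reaction energy of the formyl member is 8.8 kcal/mol and that of the cyanomethyl member 7.3 kcal/mol; the two differ by 1.5 kcal/mol, with the cyanomethyl member the lower.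

The difference, the cyanomethyl member's reaction energy less the formyl member's, is what a formal exchange would cost or give: the cyanomethyl member's reaction forwards together with the formyl member's backwards.

As the medium changes, the formyl member's reaction energy shifts by +3.3 kcal/mol, the cyanomethyl member's by +3.5 kcal/mol; with its sign, the difference is -1.7 kcal/mol before and -1.5 kcal/mol after the change, 0.2 kcal/mol apart.

The count for this class covers 365 pairs built from 285 reactions: a reaction energy shifts by 3.2 kcal/mol in the median, a difference by 0.5 kcal/mol (sizes only); eight in ten differences change by 0.9 kcal/mol at most; ranking is possible in the gas phase for 269 pairs: in the conductor-like model of acetonitrile the ranking comes out the same in 258, opposite in none, too close to call in 11; this pair was itself counted.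

For one more pair from the class, the difference in the gas phase serves as the estimate in the conductor-like model of acetonitrile, to within 0.9 kcal/mol eight times out of ten; the ranking is kept in 258 of 269 ranked pairs; for a single reaction energy the median shift is 3.2 kcal/mol, two times the difference's 0.5 kcal/mol or more; the counts compare one setting with the other and give no verdict on the continuum model.

In this pair the difference changes by 0.2 kcal/mol, within the rule's 0.9 kcal/mol; in the gas phase as in the conductor-like model of acetonitrile, the lower reaction energy belongs to the cyanomethyl member.

How often such an estimate holds was counted on some computed cases of the class; for further cases it may hold less often.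

On the same geometries the more reliable ωB97M-V/def2-TZVP gives gas-phase reaction energies of +15.5 kcal/mol for the formyl member and +13.3 kcal/mol for the cyanomethyl member.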